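Question: what barrier does the step `C/[CH:8]=[CH:5]/C.N#Cc1cccc([C:2](=[O:1])[O:3][OH:10])c1>>C[C@H:8]1[C@H:5](C)[O:10]1.N#Cc1cccc([C:2]([OH:1])=[O:3])c1` have at each level of theory applied to it, and how far does the number differ from level to level?

Answer: C8-O10 and C5-O10 form, H10-O1 forms, and O10-H10 and O10-O3 break. As drawn, from left to right, this step is an epoxidation of an alkene by a peracid (the Prilezhaev reaction). Reading the two sides atom by atom, O10, the outer oxygen of the peroxy group, carries H10 on the left and bridges C8 and C5 on the right. Each of those two carbons keeps its methyl group. C8-C5 drops to a single bond. On the acid side, H10 ends on O1, the former carbonyl oxygen. C2-O1 drops to a single bond, and O3-C2 rises to a double bond. The cyano group on the benzene ring stands unchanged on both sides.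

The saddle point and the minima on both sides were optimised at B3LYP-D3(BJ)/def2-SVP in the gas phase, and each other level is a single point on those structures. How high is the barrier at the level of the geometry? What do B3LYP/6-31G(d) and M06-2X/6-311+G(d,p) give on the same structures? And how large is the shift in each case?

The level is B3LYP-D3(BJ)/def2-SVP in the gas phase, the energies are given in electronic energy and a barrier is counted from the separated molecules, unless something else is named. The optimised saddle point carries a 7.8 kcal/mol barrier in electronic energy above the separated molecules at B3LYP-D3(BJ)/def2-SVP in the gas phase. The first single point yields a 10.1 kcal/mol barrier in electronic energy above the separated molecules at B3LYP/6-31G(d)//B3LYP-D3(BJ)/def2-SVP in the gas phase. The remaining single point brings a 20.1 kcal/mol barrier in electronic energy above the separated molecules at M06-2X/6-311+G(d,p)//B3LYP-D3(BJ)/def2-SVP in the gas phase.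

The two sides of the equation can be set against each other in the same order of levels. The optimised minima give a reaction energy that comes to -51.8 kcal/mol in electronic energy between the separate, relaxed molecules of the two sides at B3LYP-D3(BJ)/def2-SVP in the gas phase. The first single point yields a reaction energy that comes to -50.3 kcal/mol in electronic energy between the separate, relaxed molecules of the two sides at B3LYP/6-31G(d)//B3LYP-D3(BJ)/def2-SVP in the gas phase. The remaining single point brings a reaction energy that comes to -58.6 kcal/mol in electronic energy between the separate, relaxed molecules of the two sides at M06-2X/6-311+G(d,p)//B3LYP-D3(BJ)/def2-SVP in the gas phase.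

What separates each single-point barrier from the barrier at the level of the geometry? In electronic energy in the gas phase, the change from B3LYP-D3(BJ)/def2-SVP to B3LYP/6-31G(d)//B3LYP-D3(BJ)/def2-SVP raises the barrier, counted from the separated molecules, by 2.3 kcal/mol. For the remaining single point, in electronic energy in the gas phase, the change from B3LYP-D3(BJ)/def2-SVP to M06-2X/6-311+G(d,p)//B3LYP-D3(BJ)/def2-SVP raises the barrier, counted from the separated molecules, by 12.3 kcal/mol. Outside that comparison, ωB97M-V/def2-TZVP, which benchmarks usually find more accurate, gives this step a barrier of 18.1 kcal/mol on the same geometries. ωB97M-V/def2-TZVP also gives this step a reaction energy of -53.8 kcal/mol, though there it is not clearly the better level.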